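Exam question: for the step `FC(F)(F)O[C:4]1=[CH:5][C:7](=[O:6])[C:2](=[O:1])[O:10]1>>FC(F)(F)O[C:4]([CH:5]=[C:7]=[O:6])=[O:10].[C-:2]#[O+:1]`, which bonds change, in what sequence, and how high is the barrier?

The reactant is a five-membered ring. The trifluoromethoxy group sits on C4, which is bonded to the ring oxygen O10 and joined by a double bond to C5. C5 carries the one ring hydrogen and is bonded to C7, which bears the carbonyl oxygen O6. C2 carries the carbonyl oxygen O1 and is bonded to both C7 and O10. As drawn, from left to right, this step is a loss of carbon monoxide from a furan-2,3-dione to an alpha-oxoketene.

Two bonds break, O10-C2 and C2-C7, and both sit at C2. O10-C4 rises to a double bond, C7-C5 rises to a double bond, C2-O1 rises to a triple bond, and C5-C4 drops to a single bond. C2 leaves with O1 as carbon monoxide.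

From the structures the forecaster reasoned that O10-C2 would lengthen first because stretching it would let O10 develop the carbonyl character of the ester. It reasoned that C2-C7 would wait until the ketene could form. The path should then run in one stage with no intermediate. The forecaster judged that the transition state would be central because the two new double bonds would repay the breaking bonds only once both were stretched. It also expected a product side low enough to make a very late transition state unlikely. The forecaster thought that the trifluoromethoxy group would lower the barrier slightly by stabilising the developing ester.

Energies and bond orders come next. Barriers are counted from the minimum at the reactant end of the path; unless something else is named they are given in electronic energy, in the gas phase, at B3LYP-D3(BJ)/def2-SVP. By bond order is meant the Wiberg bond order in the IAO basis.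

The two bonds to look at are those at C2: at 23% of the stretch of the path in which the bonds change the electronic energy at B3LYP-D3(BJ)/def2-SVP in the gas phase is 11.6 kcal/mol above the minimum at the reactant end of the path, with O10-C2 at 1.89 Å (bond order 0.40), C2-C7 at 1.63 Å (0.79).

Do O10-C2 and C2-C7 change together or one after the other? The blind forecast that O10-C2 would change before C2-C7 along the path holds: along the path O10-C2 changes before C2-C7. O10-C2 is half changed at 20% of the stretch of the path in which the bonds change, and C2-C7 is half changed at 50% of that stretch.

Where does the transition state lie? The transition state comes at 46% of that stretch. The blind forecast that the transition state would be central does not hold: judged by how far the bond changes have come, the transition state is late.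

How high is it? In the calculation the climb comes out as a barrier of 14.9 kcal/mol in electronic energy above the minimum at the reactant end of the path at B3LYP-D3(BJ)/def2-SVP in the gas phase. Beside it stands a barrier of 14.4 kcal/mol in electronic energy above the minimum at the reactant end of the path at ωB97M-V/def2-TZVP//B3LYP-D3(BJ)/def2-SVP in the gas phase. The blind forecast of 29.0 kcal/mol for the barrier in electronic energy above the minimum at the reactant end of the path at B3LYP-D3(BJ)/def2-SVP in the gas phase was 14.1 kcal/mol too high.

Now the shape of the path. The blind forecast that the path would run in one stage holds: the path has a single stage.

Past the transition state the atom to look at is again C2: at 98% of the stretch of the path in which the bonds change the electronic energy at B3LYP-D3(BJ)/def2-SVP in the gas phase is 7.0 kcal/mol above the minimum at the reactant end of the path, with O10-C2 at 2.52 Å (bond order 0.05), C2-C7 at 2.64 Å (0.06).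

The point at 98% of that stretch is not the path's end: its energy stands 3.8 kcal/mol above the minimum at the product end of the path. The calculation gives a 3.2 kcal/mol reaction energy in electronic energy between the minima at the two ends of the path at B3LYP-D3(BJ)/def2-SVP in the gas phase. This step's reaction energy is better taken from ωB97M-V/def2-TZVP, which on the same geometries gives -3.2 kcal/mol. In electronic energy the path therefore ends below its start, not above.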